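The forecaster thought of the electronic match between the two molecules on first sight of their structures, and it judged that match to be strong. The step in front of it was this: `O=[N+]([O-])c1ccc([C:7]#[N+:2][CH2-:6])cc1.O=C[CH:9]=[CH2:4]>>O=C[C@@H:9]1[C:7](c2ccc([N+](=O)[O-])cc2)=[N:2][CH2:6][CH2:4]1`. The step drawn here, read from left to right, is a 1,3-dipolar cycloaddition of a nitrile ylide to an alkene. Partner A is `[CH2-:6][N+:2]#[C:7]c1ccc([N+](=O)[O-])cc1`, which bears N2, C6 and C7, and partner B is `[CH2:4]=[CH:9]C=O`, which bears C4 and C9. Two bonds form, C7-C9 and C6-C4. The nitrophenyl group stands on C7, and the aldehyde group stands on C9. The drawn product holds a five-membered ring. In the transition state at issue, the aldehyde's carbonyl group is s-trans to the reacting double bond beside it.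

What can a reader with only these drawings say about the path? The forecaster reasoned that the largest orbital coefficient of partner A should sit on the end carbon C6, and it was probably mistaken, as the HOMO of such a nitrile ylide is usually largest on the nitrile carbon, C7. It reasoned that the aldehyde group should pull density away from C4 and make that carbon the most electrophilic site of partner B. The forecaster thought that the nitrophenyl group on C7 would temper the nucleophilicity of the dipole a little. It inferred that the barrier above the complex should be low and still clearly present. Having picked C6 and C4, the forecaster judged C7 and C9 to be the less activated pair of atoms. It pictured C6-C4 as the shorter contact at the transition state, and it pictured C7-C9 as still long. The forecaster concluded that the transition state should be early, because the dipole would be so nucleophilic and the alkene so activated.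

Each of these claims needs a number, so the sceptic starts with the height of the climb. What convention does that height rest on? Unless something else is named, an energy here is a free energy (harmonic, 1 M) at ωB97M-V/def2-TZVP on geometries from B3LYP-D3(BJ)/def2-SVP in the gas phase and a barrier is counted from the complex of the two partners. Does the answer depend on the method chosen? Keeping the structures of the saddle point and of the minima on both sides as B3LYP-D3(BJ)/def2-SVP gave them, the barrier in free energy (harmonic, 1 M) above the complex of the two partners in the gas phase is 5.0 kcal/mol at B3LYP-D3(BJ)/def2-SVP, 6.0 kcal/mol at B3LYP/6-31G(d), 5.6 kcal/mol at B3LYP-D3(BJ)/def2-TZVP, 6.5 kcal/mol at ωB97X-D/6-311+G(d,p) and 6.2 kcal/mol at ωB97M-V/def2-TZVP. The blind forecast of 13.5 kcal/mol for the barrier in free energy (harmonic, 1 M) above the complex of the two partners at ωB97M-V/def2-TZVP//B3LYP-D3(BJ)/def2-SVP in the gas phase proved 7.3 kcal/mol too high.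

And what separates the two ends of the path? The calculation has a -63.8 kcal/mol reaction energy at ωB97M-V/def2-TZVP//B3LYP-D3(BJ)/def2-SVP in the gas phase, in free energy (harmonic, 1 M), between the minima at the two ends of the path.

Is the saddle point a genuine one, and what moves in it? The optimised structure has a single imaginary frequency of 235i cm-1. How is that motion shared out? Of the stretching of the two forming bonds in the imaginary mode, C6-C4 makes up 83%.

Next come the distances. What does a finished bond measure here? The computed product has a C7-C9 distance of 1.54 Å at the product end of the path and a C6-C4 distance of 1.55 Å. And at the saddle point itself? The contact at C4 comes to a C6-C4 distance of 2.45 Å at the transition state. The forecast of 2.15 Å for C6-C4 proved 0.30 Å too short. The contact at C9 comes to a C7-C9 distance of 2.56 Å. The forecast of 2.75 Å for C7-C9 proved 0.19 Å too long.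

Distances alone leave the electrons out of account, and two terms have to be fixed for them: bond orders are Wiberg bond orders in the IAO basis and charges are IAO charges, at B3LYP-D3(BJ)/def2-SVP. Which way does charge travel between the molecules? Partner A has given up 0.17 e of charge at the transition state, and partner B has taken up 0.17 e of charge at the transition state. Which pair of frontier orbitals stands closer? The gap from the HOMO of partner B to the LUMO of partner A at B3LYP-D3(BJ)/def2-SVP, 4.5 eV, is larger than the gap from the HOMO of partner A to the LUMO of partner B at B3LYP-D3(BJ)/def2-SVP, 4.0 eV.

What does it cost each molecule to reach this geometry? The electronic distortion energy of partner B at B3LYP-D3(BJ)/def2-SVP in the gas phase, 2.4 kcal/mol, is smaller than that of partner A, 9.7 kcal/mol. What comes back for that cost? The calculation places beside it an electronic interaction energy of -16.9 kcal/mol between the two distorted partners at the transition state at B3LYP-D3(BJ)/def2-SVP in the gas phase.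

How much bonding is there at the saddle point? The new contacts carry a C7-C9 bond order of 0.15 at the transition state and a C6-C4 bond order of 0.25. The two bonds inside the partners stand at a C9-C4 bond order of 1.64 and a C6-N2 bond order of 1.44. Measured against the whole path, C7-C9 has made 14% of its change in bond order, and C6-C4 has made 23% of its change in bond order. The two forming bonds have made 19% of their change in bond order on average.

One question is left, the look of the transition state. The blind forecast that the transition state would be early holds: the transition state is early.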